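Question: how does `CCNC(C)C` split off methane in a single step, where on the path does the saddle point lie, and how high is it?

Read the structures as drawn. In `CC(C)[NH:8][CH2:9][CH3:3]` the nitrogen N8 carries one hydrogen, an isopropyl group and an ethyl group. C9 is the methylene carbon of that ethyl group: it is bonded to N8, to the methyl carbon C3, to H9 and to one further hydrogen. The products are `[H]/[C-:9]=[NH+:8]/C(C)C` and methane, `[CH4:3]`. C9-H9 breaks and C9-C3 breaks, while C3-H9 forms, so both leaving fragments come from the same carbon and join each other. What remains of C9 keeps one hydrogen and its link to N8, drawn with a negative formal charge on C9 and a positive one on N8. C9, C3 and H9 make up a three-membered ring at the transition state, and C9-N8 lies outside that ring. The isopropyl group is bonded to N8 only and takes no part in the list of changing bonds.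

From the structures alone the forecaster reasoned that two bonds given up against one gained would make the product side costly. It reasoned that the transition state should therefore be late. For the sequence the forecaster pictured the reverse reaction, in which the divalent carbon would engage the hydrogen of methane before closing the carbon-carbon bond. Run backwards, C9-C3 was expected to change before C3-H9. That lag, the forecaster thought, would give the path two stages: a stretch of carbon-carbon loosening and then a quick hydrogen transfer. The barrier was expected to lie above any ordinary thermal process, with the nitrogen expected to take something off it.

Now the path itself, from the reactant end. Two conventions are needed for it: the bond orders are of Wiberg's kind, in the IAO basis and the charges are IAO charges, and what follows is electronic energy at B3LYP-D3(BJ)/def2-SVP in the gas phase wherever nothing else is named, with each barrier counted from the minimum at the reactant end of the path.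

The place to look on the way to the saddle point is the triangle of C9, C3 and H9, namely the distance from the methyl carbon to C9 and the position of H9 between the two carbons: at 27% of the stretch of the path in which the bonds change the electronic energy at B3LYP-D3(BJ)/def2-SVP in the gas phase is 62.7 kcal/mol above the minimum at the reactant end of the path, with C3-H9 at 1.93 Å (bond order 0.04), C9-H9 at 1.10 Å (0.91), C9-C3 at 2.26 Å (0.72).

Where is the top? In the calculation, the transition state lies at 43% of the stretch of the path in which the bonds change. On the position of the saddle point, the blind forecast that the transition state would be late does not hold: judged by how far the bond changes have come, the transition state is early.

The height of that top comes out as a barrier of 73.3 kcal/mol in electronic energy above the minimum at the reactant end of the path at B3LYP-D3(BJ)/def2-SVP in the gas phase. On the same geometries the second level yields a barrier of 78.6 kcal/mol in electronic energy above the minimum at the reactant end of the path at ωB97M-V/def2-TZVP//B3LYP-D3(BJ)/def2-SVP in the gas phase. Set against the path's own value, the blind forecast of 88.0 kcal/mol for the barrier in electronic energy above the minimum at the reactant end of the path at B3LYP-D3(BJ)/def2-SVP in the gas phase lies 14.7 kcal/mol over the calculated value.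

Beyond the saddle point the thing to watch is H9 again, and with it the separation of the methyl carbon from C9: at 75% of the stretch of the path in which the bonds change the electronic energy at B3LYP-D3(BJ)/def2-SVP in the gas phase is 57.0 kcal/mol above the minimum at the reactant end of the path, with C3-H9 at 1.10 Å (bond order 0.81), C9-H9 at 1.65 Å (0.15), C9-C3 at 2.54 Å (0.12).

What shape does the whole path have? The blind forecast that the path would run in two stages does not hold: the path runs in one stage.

There remains the sequence of the bond changes. For the carbon-carbon bond, C9-C3 reaches half of its change at 45% of the stretch of the path in which the bonds change, and for the new bond to hydrogen, C3-H9 reaches half of its change at 51% of that stretch. As to which of the two moves ahead, the blind forecast that C9-C3 would change before C3-H9 along the path has the numbers leaning its way: they put C9-C3 ahead, though not by enough on every measure for a firm call.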